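How far along its path does the saddle point of this step lie, and where does that place the step among the steps of its class?

The answer starts at the reactant end of the path, before any bond has started to change. There the molecule is `Cc1ccc(-c2nnn(C)n2)o1`, and the whole step is drawn as `Cc1ccc(-[c:9]2[n:8][n:5][n:4](C)[n:7]2)o1>>Cc1ccc([C:9]#[N+:7][N-:4]C)o1.[N:8]#[N:5]`. The step drawn here, read from left to right, is a loss of dinitrogen from a 2,5-disubstituted tetrazole to a nitrile imine.

The step has one molecule on the left and two on the right. In the reactant the tetrazole ring is made of C9, N8, N5, N4 and N7: C9 is bonded to N8 and to N7, N8 to N5, N5 to N4, and N4 to N7, a five-membered ring in all. Two of these ring atoms carry a group. N4 bears a methyl group. C9 bears a furan ring, joined through the furan carbon next to the ring oxygen; the other furan carbon next to that oxygen carries a second methyl group. N5, N8 and N7 each stand bare, with no group on them. N7 therefore lies between the two substituted atoms, C9 and N4, and the adjacent pair N5 and N8 forms the opposite side of the ring.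

Two bonds break in this step: C9-N8 and N4-N5. They lie at the two ends of the N5-N8 unit, and cutting both takes N5 and N8 out of the ring as one unit. N5 and N8 stay bonded to each other, and `N#N` shows them joined by the triple bond of dinitrogen. No bond forms between atoms that were apart in the reactant. The other three ring atoms, C9, N7 and N4, stay linked as an open chain, with the furan ring on C9 at one end and the methyl group on N4 at the other. In `C[N-:4][N+:7]#[C:9]c1ccc(C)o1` C9-N7 is drawn as a triple bond, N7 carries a positive formal charge and N4 a negative one. The furan ring and both methyl groups are drawn alike on the two sides of the arrow.

How much of their change have C9-N8 and N4-N5 made at the saddle point, and how does that stand beside the energy of the step?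

How far a bond has come means the share that it has made of its change in Wiberg bond order between the path's two ends; energies are electronic, at B3LYP-D3(BJ)/def2-SVP, in the gas phase, counted from the minimum at the reactant end of the path. 43.3 kcal/mol is the barrier, +21.2 kcal/mol the reaction energy. At the saddle point C9-N8 measures 1.81 Å (bond order 0.53) and N4-N5 measures 2.09 Å (bond order 0.37). On the mean the two breaking bonds have come 66% of their way at the saddle point; the 328 steps of its class computed alike show a median of 68%, eight of ten between 67% and 71%: this step lies at the lower edge of that span, within a point of its end. Halved at the median of their reaction energies, +20.2 kcal/mol, these steps show a median of 68% at the saddle points of the less uphill half and of 68% in the other half: within a point of each other: in this class the two halves do not part; this step is of the more uphill half. Beside two other classes computed alike, from the most downhill on, each with its median reaction energy and the median of how far the bonds have come at its saddle points: a retro-Diels-Alder loss of dinitrogen from the bicyclic adduct of an azine and an alkene, 376 steps: -35.3 kcal/mol, 39%; a Diels-Alder reaction of a 2-pyrone with an alkyne, 375 steps: -32.2 kcal/mol, 33%; this step's class, 328 steps: +20.2 kcal/mol, 68%. Within 3 points of the median of this step's class: there lie eight of ten or more of its steps, and so much a next step of the class has to allow for.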